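The reaction as drawn, `C=C/[CH:9]=[N+:1](/C)[CH2-:8].C[C:2]#[C:4]CC#N>>C=C[C@H:9]1[N:1](C)[CH2:8][C:2](C)=[C:4]1CC#N`, has a vinyl group and one hydrogen on C9, a methyl group on N1, two hydrogens on C8, a methyl group on C2 and a cyanomethyl group on C4. As drawn, from left to right, this step is a 1,3-dipolar cycloaddition of an azomethine ylide to an alkyne. In the ylide, `C=C/[CH:9]=[N+:1](\[CH2-:8])C`, a double bond joins C9 to N1 and a single bond joins N1 to C8; N1 carries the formal positive charge and C8 the formal negative charge. The alkyne, `C[C:2]#[C:4]CC#N`, has its triple bond between C2 and C4. The product, `C=C[C@@H:9]1[C:4](CC#N)=[C:2](C)[CH2:8][N:1]1C`, is a neutral molecule with a five-membered ring made up of N1, C8, C2, C4 and C9. Two bonds form, C9-C4 and C8-C2, and no bond breaks. C9-N1 drops to a single bond, and C4-C2 drops from a triple to a double bond, which lies in the ring. N1 bears no formal charge on the product side, and neither does C8. C9 carries four different substituents there: hydrogen, the vinyl group, N1 and C4, and the product is drawn with one configuration at that carbon. All energies are electronic energies in the gas phase; each reaction energy is taken between the separate, relaxed molecules of the two sides; one set of geometries, optimised at B3LYP-D3(BJ)/def2-SVP, serves both levels. The reaction energy of this step is -69.5 kcal/mol at B3LYP/def2-SVP, -79.0 kcal/mol at B3LYP-D3(BJ)/def2-SVP; that is a shift of -9.5 kcal/mol. In this class, with 482 steps counted, the same change of level shifts the reaction energy by -7.4 kcal/mol in the median, by -9.2 kcal/mol to -6.0 kcal/mol in eight of ten; this step, one of those counted, lies under that span. On a further step of the class, take 7.4 kcal/mol off the value at B3LYP/def2-SVP, and the result estimates its reaction energy at B3LYP-D3(BJ)/def2-SVP, allowing 1.8 kcal/mol (how far the span above reaches from its median); it is the shift's spread that the margin measures: how near either level comes to the true value is another matter. Worked on this step, -69.5 kcal/mol less 7.4 kcal/mol makes -76.9 kcal/mol; the calculation at B3LYP-D3(BJ)/def2-SVP has -79.0 kcal/mol, 2.1 kcal/mol away, outside the margin.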